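`[H]/N=[C:3](/[N:2]=[N:6]/[H])[CH2:9][NH2:8]`

I start with the bonds. N6-H8 forms. N8-H8 breaks. C9-C3 breaks. That is the skeleton of the step, and I read it off `[H]/N=[C:3](/[N:2]=[N:6]/[H])[CH2:9][NH2:8]>>[NH:8]=[CH2:9].N=[C:3]=[N:2][NH2:6]`.

Now the rest of the drawing. In `[H]/N=[C:3](/[N:2]=[N:6]/[H])[CH2:9][NH2:8]` the amine nitrogen N8 carries H8 and is joined to the methylene carbon C9. C9 is joined to C3. C3 is joined to N2, and N2 is double-bonded to N6. I walk round: H8, N8, C9, C3, N2, N6, and back to H8 through the new bond. At the saddle point the reacting atoms form a ring of six atoms.

What do the leftover electrons do? C9-N8 rises to a double bond, which gives `[CH2:9]=[NH:8]`. C3-N2 rises to a double bond. N2-N6 drops to a single bond. N6 now carries the former H8, and the second fragment is `N=C=NN`. One molecule goes in, two come out.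

The saddle point and the minima on both sides were optimised at B3LYP-D3(BJ)/def2-SVP. The other levels are single points on those geometries. I need a convention before any energy: unless something else is named, an energy here is an electronic energy at B3LYP-D3(BJ)/def2-SVP in the gas phase, and a barrier is counted from the minimum at the reactant end of the path.

My questions are these. How much does the barrier move when I switch off the dispersion term? How much does it move on going to each of the two other levels? I take them one at a time.

The dispersion term comes up now: at B3LYP-D3(BJ)/def2-SVP, in electronic energy, the D3(BJ) dispersion term moves the barrier, counted from the minimum at the reactant end of the path, by 0.3 kcal/mol, which counts as about the same.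

Next level. On the same geometries, in electronic energy in the gas phase, the change from B3LYP-D3(BJ)/def2-SVP to M06-2X/def2-TZVP//B3LYP-D3(BJ)/def2-SVP raises the barrier, counted from the minimum at the reactant end of the path, by 8.4 kcal/mol.

Next level again. Here, in electronic energy in the gas phase, the change from B3LYP-D3(BJ)/def2-SVP to ωB97M-V/def2-TZVP//B3LYP-D3(BJ)/def2-SVP raises the barrier, counted from the minimum at the reactant end of the path, by 11.2 kcal/mol.

Shifts done. Now I want the barriers themselves, side by side. In the calculation, the barrier in electronic energy above the minimum at the reactant end of the path in the gas phase, always with the saddle point and the minima on both sides as optimised at B3LYP-D3(BJ)/def2-SVP, comes to 35.4 kcal/mol at B3LYP-D3(BJ)/def2-SVP, 35.7 kcal/mol at B3LYP/def2-SVP, 43.8 kcal/mol at M06-2X/def2-TZVP and 46.6 kcal/mol at ωB97M-V/def2-TZVP.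

One thing remains. Where do the two fragments end up relative to the starting minimum? I keep the same order of levels. The geometry's own level has a reaction energy in electronic energy between the minima at the two ends of the path at B3LYP-D3(BJ)/def2-SVP in the gas phase that comes to 10.6 kcal/mol. The next level in the row yields a reaction energy in electronic energy between the minima at the two ends of the path at B3LYP/def2-SVP//B3LYP-D3(BJ)/def2-SVP in the gas phase that comes to 9.0 kcal/mol. Then comes a reaction energy in electronic energy between the minima at the two ends of the path at M06-2X/def2-TZVP//B3LYP-D3(BJ)/def2-SVP in the gas phase that comes to 12.6 kcal/mol. I close the row with a reaction energy in electronic energy between the minima at the two ends of the path at ωB97M-V/def2-TZVP//B3LYP-D3(BJ)/def2-SVP in the gas phase that comes to 14.5 kcal/mol.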